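Read from the structures, the reaction `C[C:8]#[CH:3].COC(=O)c1ccc([S:9][OH:2])cc1>>COC(=O)c1ccc([S@@:9](/[CH:3]=[CH:8]/C)=[O:2])cc1` brings a terminal alkyne to an aryl sulfenic acid, and the groups at the reacting atoms can be named directly. The step drawn here, read from left to right, is a syn addition of a sulfenic acid to an alkyne over five centres, giving the vinyl sulfoxide. The alkyne is propyne, `[CH:3]#[C:8]C`: C8 carries a methyl group, C3 carries one hydrogen, and the two ends of the C8-C3 triple bond therefore differ as drawn. The partner, `COC(=O)c1ccc([S:9][OH:2])cc1`, has S9 bonded to one carbon of a six-membered aromatic ring and to O2, and O2 bears H2. A methyl ester stands on the same ring, para to S9. No atom carries a formal charge in any of the three structures as drawn. Two bonds form and one breaks. The sulfur S9 attaches to the terminal carbon, and C3-S9 forms. The hydrogen H2 passes from oxygen to the methyl-bearing carbon: O2-H2 breaks and C8-H2 forms. In the product, `C/[CH:8]=[CH:3]/[S@@:9](=[O:2])c1ccc(C(=O)OC)cc1`, C8-C3 is drawn as a double bond, with C3 bearing S9 and its original hydrogen, and C8 bearing the methyl group and the former H2. S9 now has three bonded neighbours, namely the ring carbon, C3 and O2, with O2 drawn doubly bonded to it, and it is drawn with a defined configuration.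

Geometries from B3LYP-D3(BJ)/def2-SVP; on them electronic energies in the gas phase, barriers from the separated molecules. +5.4 kcal/mol: by so much this step's barrier moves from B3LYP-D3(BJ)/def2-SVP, 12.0 kcal/mol, to ωB97M-V/def2-TZVP, 17.4 kcal/mol. In its class the 338 steps computed alike have a median move of +6.1 kcal/mol; between +5.4 kcal/mol and +6.8 kcal/mol fall eight of ten moves: this step lies at the lower edge of that span. What carries over to a next step computed alike is the barrier at B3LYP-D3(BJ)/def2-SVP plus the class's median, with an allowance of 0.7 kcal/mol, as an estimate of the barrier at ωB97M-V/def2-TZVP: in the class itself that held for eight of ten or more of the steps. Taken as it is, this step's barrier at B3LYP-D3(BJ)/def2-SVP misses the one at ωB97M-V/def2-TZVP by 5.4 kcal/mol; the sum with the median, 18.1 kcal/mol, is 0.7 kcal/mol off, within the allowance. The 338 steps counted include this step.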